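`FC(F)(F)O[C@H:3]1[CH2:4][C:9](c2ccccc2)=[N:2]1>>FC(F)(F)O/[CH:3]=[N:2]/[C:9](c1ccccc1)=[CH2:4]`

`CO[C@H:3]1[CH2:4][C:9](c2ccccc2)=[N:2]1>>CO/[CH:3]=[N:2]/[C:9](c1ccccc1)=[CH2:4]`

Taken from left to right as drawn, the one reaction is a four-electron ring opening of a 1-azetine and so is the other.

Both reactions share one frame of atoms, C3, C4, C9 and N2, and a phenyl ring on C9. On the left-hand side of the trifluoromethoxy member and of the methoxy member stands a four-membered ring built from these atoms, with a double bond between C9 and N2 and a methylene group at C4. C3 is the ring atom bonded to both C4 and N2, and it carries one hydrogen and an oxygen-linked group. On the right-hand side stands an open chain, with the atoms in the sequence C3, N2, C9, C4, and the methylene group at its end.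

The bond changes are the same in both members. C4-C3 breaks, and the ring is gone with it. N2-C3 rises to a double bond, C9-N2 drops to a single bond, and C4-C9 rises to a double bond. No new pair of atoms becomes bonded.

The one group that is changed is the group attached through its oxygen to C3: trifluoromethoxy in the trifluoromethoxy member, methoxy in the methoxy member. Three fluorine atoms on the carbon bonded to that oxygen in the one take the place of three hydrogen atoms in the other. On each side of both reactions this group sits directly on C3, an atom whose bonds change.

The structures of reactants and products were optimised once, at B3LYP-D3(BJ)/def2-SVP, and both levels use them; for both members the reaction energy is taken between the reactant and the product, each at its lowest located minimum, right-hand side less left-hand side; what is compared throughout is the electronic reaction energy in the gas phase; lower means further towards the negative; at 1.0 kcal/mol or less apart, two reaction energies are too close to call.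

At M06-2X/def2-TZVP the reaction energy of the trifluoromethoxy member is -3.9 kcal/mol and that of the methoxy member -11.1 kcal/mol: a difference of 7.2 kcal/mol, and the methoxy member lies lower.

For the reaction energy at ωB97M-V/def2-TZVP the calculation returns -1.8 kcal/mol for the trifluoromethoxy member and -9.2 kcal/mol for the methoxy member; the two differ by 7.4 kcal/mol, with the methoxy member the lower.

Subtracting the trifluoromethoxy member's reaction energy from the methoxy member's gives the energy of a formal exchange: the methoxy member's reaction forwards, the trifluoromethoxy member's backwards.

Putting ωB97M-V/def2-TZVP in place of M06-2X/def2-TZVP shifts the trifluoromethoxy member's reaction energy by +2.1 kcal/mol and the methoxy member's by +1.9 kcal/mol; the difference was -7.2 kcal/mol and becomes -7.4 kcal/mol: a change of 0.2 kcal/mol.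

For this class the count runs over 399 pairs, which draw on 336 reactions: a reaction energy shifts by 2.1 kcal/mol in the median, a difference by 0.2 kcal/mol (sizes only); eight in ten differences change by 0.6 kcal/mol at most; 296 pairs can be ranked at M06-2X/def2-TZVP, and at ωB97M-V/def2-TZVP the ranking is unchanged in 273, reversed in none and lost, as too close, in 23; this pair was itself counted.

For one more pair from the class, take the difference at ωB97M-V/def2-TZVP to be its value at M06-2X/def2-TZVP: within 0.6 kcal/mol of that value eight times out of ten; of the 296 ranked pairs the ranking survives in 273; for a single reaction energy the median shift is 2.1 kcal/mol, two times the difference's 0.2 kcal/mol or more; whether either level is right in itself, these counts do not say.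

This pair's own difference changes by 0.2 kcal/mol between the two settings, within the rule's 0.6 kcal/mol; the methoxy member stays the lower member, at M06-2X/def2-TZVP and at ωB97M-V/def2-TZVP.

How often such an estimate holds was counted on some computed cases of the class; for further cases it may hold less often.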